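Here are the bonds that have to be made and broken in `C[S:6]c1cc(F)cc(F)c1.C1CC1[C:1](=[O:7])[O:5][OH:4]>>C[S@:6](c1cc(F)cc(F)c1)=[O:4].C1CC1[C:1]([OH:7])=[O:5]`: S6-O4 and H4-O7 form, O4-H4 and O4-O5 break. The step drawn here, read from left to right, is an oxidation of a sulfide or thiophene at sulfur by a peracid.

What are the two molecules? In the sulfide, S6 stands between two carbons: one belongs to a methyl group, the other to a benzene ring. That ring carries two fluorine atoms, each meta to the carbon that bears sulfur. S6 carries no oxygen at the start.

And the peracid? Its carbon C1 bears three things: a cyclopropane ring, joined through a single bond; O7, joined by a double bond; and O5, joined by a single bond. O5 is bonded to O4, and O4 carries H4.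

Which oxygen does sulfur receive? It receives O4, the end oxygen of that chain, the one that carries H4. Which oxygen receives the hydrogen? It is O7, the carbonyl oxygen of the peracid. So O4 and H4 part company, and each of them finds a new partner. O5 stays on C1.

In the products, S6 bears O4 by a double bond beside its methyl group and its ring, and the sulfur is drawn with one defined configuration. In the carboxylic acid, O5-C1 rises to a double bond, C1-O7 drops to a single bond, and O7 bears the former H4. The cyclopropane ring on C1 is drawn as it was.

The geometries come from B3LYP-D3(BJ)/def2-SVP; the barriers, electronic energies in the gas phase, count from the separated molecules. 11.4 kcal/mol at B3LYP/def2-SVP, 7.3 kcal/mol at B3LYP-D3(BJ)/def2-SVP: this step's barrier moves by -4.1 kcal/mol between the two. The 56 steps of its class computed alike show -3.8 kcal/mol in the median for that change, eight of ten between -5.6 kcal/mol and -3.2 kcal/mol: this step lies inside that span. What to allow for on a next step of this class computed alike: 1.8 kcal/mol around the barrier at B3LYP/def2-SVP with the class's median added, as in eight of ten or more of these steps. On this step itself 11.4 kcal/mol with the median added gives 7.6 kcal/mol, 0.3 kcal/mol from the 7.3 kcal/mol at B3LYP-D3(BJ)/def2-SVP: within that allowance.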